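In `C[C:1](C#N)=[N+:3]=[N-:5].O=S(=O)(c1ccc(Cl)cc1)[C:2]#[N:8]>>C[C@:1]1(C#N)[N:3]=[N:5][N:8]=[C:2]1S(=O)(=O)c1ccc(Cl)cc1` the bonds to be made are C1-C2 and N5-N8. The step drawn here, read from left to right, is a 1,3-dipolar cycloaddition of a diazo compound to a cyano group. Every atom of both molecules ends up in the product. C1-N3 drops to a single bond, and C2-N8 goes from a triple to a double bond.

The diazo compound is `C[C:1](C#N)=[N+:3]=[N-:5]`. Its carbon C1 carries a methyl group and a cyano group and is double-bonded to N3, which bears the formal plus charge. N3 is joined to the end nitrogen N5, which bears the formal minus charge. The other molecule is `[N:8]#[C:2]S(=O)(=O)c1ccc(Cl)cc1`, a sulfonyl cyanide. Its cyano carbon C2 is attached to the sulfur of a sulfonyl group, that sulfur also carries a phenyl ring with a chlorine opposite the sulfur, and N8 is the nitrogen at the open end of the triple bond. The two ends of the diazo unit, C1 and N5, meet the two ends of that triple bond, C2 and N8.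

What is new in `C[C@:1]1(C#N)[N:3]=[N:5][N:8]=[C:2]1S(=O)(=O)c1ccc(Cl)cc1` is a five-membered ring of C1, N3, N5, N8 and C2, uncharged as drawn. C1 now bears four single bonds, to the methyl group, the cyano group, N3 and C2, and it is drawn as a stereocentre. C2 bears the sulfonyl group beside its double bond to N8.

The geometries come from B3LYP-D3(BJ)/def2-SVP; the barriers, electronic energies in the gas phase, count from the separated molecules. The barrier of this step: 14.1 kcal/mol at M06-2X/def2-TZVP; 12.0 kcal/mol at ωB97M-V/def2-TZVP; the move, -2.1 kcal/mol. In its class 57 steps are computed alike, median move -1.9 kcal/mol; between -2.9 kcal/mol and -1.0 kcal/mol fall eight of ten moves: this step lies inside that span. For a next step of this class computed alike, add the class's median to its barrier at M06-2X/def2-TZVP and allow 1.0 kcal/mol either way for the barrier at ωB97M-V/def2-TZVP: the sum lay that near in eight of ten or more of the steps counted. If nothing is added, this step's barrier at M06-2X/def2-TZVP is 2.1 kcal/mol off the one at ωB97M-V/def2-TZVP; with the median added the sum reads 12.2 kcal/mol and misses by 0.2 kcal/mol: within the allowance. None of the 57 steps counted is this step.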